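`C[C@H:3]([C:7](C1CC1)=[O:2])[Si:5](C)(C)C`

The bonds to make and break here run between Si5, O2 and C3, and the reaction as drawn is `C[C@H:3]([C:7](C1CC1)=[O:2])[Si:5](C)(C)C>>C/[CH:3]=[C:7](/C1CC1)[O:2][Si:5](C)(C)C`. The step drawn here, read from left to right, is a 1,3-shift of a silyl group from carbon to oxygen.

The left-hand molecule, `C[C@H:3]([C:7](=[O:2])C1CC1)[Si:5](C)(C)C`, is a ketone with a silicon on the carbon next to the carbonyl. Its carbonyl carbon is C7, doubly bonded to O2. C7 has two carbon neighbours: C3 on one side and a cyclopropyl ring of three carbons on the other. The ring is attached through one of its carbons, and none of its bonds stands among those that change. C3 bears a methyl group, a hydrogen, C7 and the silicon Si5, and it is drawn as a stereocentre with a defined configuration. Si5 bears three methyl groups, and its fourth bond goes to C3. O2 is bonded to C7 alone.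

In the drawing, Si5-O2 forms and Si5-C3 breaks, so the trimethylsilyl group ends up on oxygen. C3-C7 rises to a double bond. C7-O2 drops to a single bond. The methyl groups on Si5, the methyl group and the hydrogen on C3, and the cyclopropyl ring on C7 all stay in place, and no atom is gained or lost.

The right-hand molecule, `C/[CH:3]=[C:7](\[O:2][Si:5](C)(C)C)C1CC1`, is a silyl enol ether. What is new in it is the carbon-carbon double bond, with methyl and hydrogen on C3, and with the cyclopropyl ring and the silylated oxygen O2 on C7.

The geometries come from B3LYP-D3(BJ)/def2-SVP; the barriers, electronic energies in the gas phase, count from the reactant at its lowest located minimum. At M06-2X/def2-TZVP this step's barrier is 34.3 kcal/mol, at ωB97M-V/def2-TZVP 33.9 kcal/mol: a move by -0.4 kcal/mol. Of its class 83 steps are computed alike: for them that move has a median of -0.6 kcal/mol, and eight of ten lie between -0.9 kcal/mol and -0.4 kcal/mol: this step lies at the upper edge of that span. A next step of this class computed alike: its barrier at M06-2X/def2-TZVP plus the class's median, give or take 0.3 kcal/mol, is what to expect at ωB97M-V/def2-TZVP: it held in eight of ten or more of these steps. For this step too the sum came within the allowance: 33.7 kcal/mol, 0.2 kcal/mol from its barrier at ωB97M-V/def2-TZVP; taken as it is, the barrier at M06-2X/def2-TZVP misses that at ωB97M-V/def2-TZVP by 0.4 kcal/mol; this step is itself among the 83 steps counted.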